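`Clc1cccc(/[CH:1]=[CH:6]/[CH2:2][B:8](Cl)Cl)c1`

B8-C1 has to form and B8-C2 has to break: those are the bonds the drawing makes and unmakes at boron, and nothing beyond them is taken on trust until the structures have been read. The step as drawn is `Clc1cccc(/[CH:1]=[CH:6]/[CH2:2][B:8](Cl)Cl)c1>>Clc1cccc([C@H:1]([B:8](Cl)Cl)[CH:6]=[CH2:2])c1`. The step drawn here, read from left to right, is a 1,3-borotropic shift of an allylboron compound.

Start with the left side. B8 carries two chlorine atoms and is bonded to the methylene carbon C2. C2 is joined to C6, C6 is joined by a double bond to C1, and C1 carries the chlorinated benzene ring. Now the right side. B8 still carries both chlorine atoms, but its carbon partner is C1, which holds the ring, one hydrogen, C6 and the boron. C6-C1 drops to a single bond and C2-C6 rises to a double bond, leaving C2 as a methylene end. Count the hydrogens as a check: C2 has two on both sides, and C6 and C1 have one each, so no hydrogen changes place. The ring and its chlorine atom change no drawn bond. C6 carries boron in neither drawing. Four atoms, then, are the ones to watch: B8, C2, C6 and C1.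

That is the drawing, and a drawing is a claim about the two ends alone. Any value brought in beyond it needs its terms stated. Bond orders are Wiberg bond orders in the IAO basis. Unless something else is named, barriers are counted from the minimum at the reactant end of the path and given in electronic energy, in the gas phase, at B3LYP-D3(BJ)/def2-SVP.

Now follow B8. How far does it stand from C1 and from C2 partway through, and how much of each bond is there? 51% into the stretch of the path in which the bonds change, the electronic energy at B3LYP-D3(BJ)/def2-SVP in the gas phase stands at 24.7 kcal/mol above the minimum at the reactant end of the path; B8-C1 is 1.88 Å long (bond order 0.49), B8-C2 is 1.76 Å long (0.66).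

Where on this stretch does the transition state lie? The transition state is reached at 60% of the stretch of the path in which the bonds change. Judged by how far the bond changes have come at the transition state, 57% on average (under 40% early, over 60% late), the transition state is central; the per cent of the stretch says where it lies on the way, which is another measure. The path has a single stage.

How high is that transition state for the move of B8 from C2 to C1? The calculation gives a 26.0 kcal/mol barrier at B3LYP-D3(BJ)/def2-SVP in the gas phase, in electronic energy, above the minimum at the reactant end of the path, set beside a 22.5 kcal/mol barrier at ωB97M-V/def2-TZVP//B3LYP-D3(BJ)/def2-SVP in the gas phase, in electronic energy, above the minimum at the reactant end of the path.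

Back to B8-C2, the bond that has to break. What remains of it further along the stretch, and what has become of B8-C1 by then? 98% into the stretch of the path in which the bonds change, the electronic energy at B3LYP-D3(BJ)/def2-SVP in the gas phase stands at 14.5 kcal/mol above the minimum at the reactant end of the path; B8-C1 is 1.58 Å long (bond order 0.91), B8-C2 is 2.57 Å long (0.12). From the point at 98% of that stretch the energy has 7.9 kcal/mol yet to fall to the minimum at the product end of the path. The step as drawn carries a reaction energy of 6.6 kcal/mol at B3LYP-D3(BJ)/def2-SVP in the gas phase, in electronic energy, between the minima at the two ends of the path.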